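`CC(=O)[N-:5]/[N+:6](C)=[N:4]/C(F)(F)F.C[CH:1]=[CH2:3]>>CC(=O)[N:5]1[N:6](C)[N:4](C(F)(F)F)[C@@H:1](C)[CH2:3]1`

`CC/[N:4]=[N+:6](\C)[N-:5]C(C)=O.C[CH:1]=[CH2:3]>>CC[N:4]1[N:6](C)[N:5](C(C)=O)[CH2:3][C@H:1]1C`

One class holds both reactions shown: taken from left to right as drawn, either one is a 1,3-dipolar cycloaddition of an azimine to an alkene.

The single change between the two structures is the group on N4: a trifluoromethyl group in the trifluoromethyl member, an ethyl group in the ethyl member. On the left-hand side of each reaction stand two molecules, an open chain of three nitrogens and propene. In that chain N6 is the middle atom and carries a methyl group and a formal positive charge; N5 carries an acetyl group and a formal negative charge; N4 is joined to N6 by a double bond. Propene contributes C1, which bears its methyl group, and the terminal methylene C3, joined to C1 by a double bond. On the right-hand side stands one molecule, a saturated ring of five atoms in the sequence N4, N6, N5, C3, C1, with no formal charges. Two bonds form in both members: N4-C1 and N5-C3. N4-N6 drops to a single bond, and C1-C3 drops to a single bond. On both sides of both reactions the changed group is bonded directly to N4, an atom whose bonds change: on the left-hand side N4 is an end of the nitrogen chain, on the right-hand side the ring atom between N6 and C1.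

The structures of reactants and products were optimised once, at B3LYP-D3(BJ)/def2-SVP, and both levels use them; reaction energies are ranked with their signs, the more negative being the lower, and not ranked at 1.0 kcal/mol or less apart; gas phase and electronic energy are common to the four reaction energies; either member's reaction energy is a difference between the separate, relaxed molecules of the two sides: right-hand side less left-hand side.

At M06-2X/def2-TZVP the reaction energy of the trifluoromethyl member is -51.2 kcal/mol and that of the ethyl member -48.7 kcal/mol: the trifluoromethyl member is lower in reaction energy by 2.5 kcal/mol.

The trifluoromethyl member's reaction energy at ωB97M-V/def2-TZVP amounts to -52.8 kcal/mol, the ethyl member's to -50.5 kcal/mol, so that the trifluoromethyl member lies 2.3 kcal/mol lower.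

The difference, the ethyl member's reaction energy less the trifluoromethyl member's, is itself a reaction energy: that of a formal exchange, the ethyl member's reaction run forwards and the trifluoromethyl member's run backwards.

Between M06-2X/def2-TZVP and ωB97M-V/def2-TZVP the shifts in reaction energy are -1.6 kcal/mol for the trifluoromethyl member, -1.8 kcal/mol for the ethyl member: the difference goes from +2.5 kcal/mol to +2.3 kcal/mol, a change of 0.2 kcal/mol.

From 214 reactions of this class 289 pairs were formed and counted: 0.4 kcal/mol is the median size of a difference's change, 2.0 kcal/mol that of a reaction energy's shift; in eight pairs out of ten the change is 0.7 kcal/mol or less; 215 pairs can be ranked at M06-2X/def2-TZVP, and at ωB97M-V/def2-TZVP the ranking is unchanged in 208, reversed in none and lost, as too close, in 7; that count includes this pair.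

If the pair is a new one of this class, estimate the difference at ωB97M-V/def2-TZVP by the one at M06-2X/def2-TZVP; eight times out of ten the two lie within 0.7 kcal/mol; the lower member stays the lower in 208 of 215 pairs that can be ranked; single reaction energies are shifted at least twice as much, 2.0 kcal/mol against 0.4 kcal/mol in the median; agreement between the two settings is counted; the accuracy of either level is a separate matter.

This pair's own difference changes by 0.2 kcal/mol between the two settings, within the rule's 0.7 kcal/mol; at M06-2X/def2-TZVP as at ωB97M-V/def2-TZVP, the lower reaction energy belongs to the trifluoromethyl member.

How often such an estimate holds was counted on some computed cases of the class; for further cases it may hold less often.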